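The forecaster thought of the left-hand structure as one molecule holding two opposite charges, with a positive oxygen right next to a negative boron. The two structures are these: `C[BH-:5](C)[O+:7]=[C:9](C)CC1CC1>>C[B:5](C)[O:7][C@H:9](C)CC1CC1`. The step drawn here, read from left to right, is a hydride shift from boron to carbon in the Lewis adduct of a borane and a carbonyl compound.

Read off the drawing, B5 carries two methyl groups, the hydrogen H5 and the oxygen O7, and it bears a formal negative charge. O7 bears a formal positive charge and is doubly bonded to C9. C9 carries a methyl group and a cyclopropylmethyl group, and the three-membered ring stands one carbon away from it. On the right, the former H5 sits on C9, B5 is neutral with three bonds, and C9-O7 drops to a single bond. So H5-C9 forms and B5-H5 breaks.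

From there the forecaster reasoned toward a barrier. It reasoned that C9 would be a strong acceptor of hydride because it was part of the positive unit. It expected the boron-oxygen link to keep that acceptor within reach of H5. The forecaster thought the two methyl groups on boron would push electron density toward H5 and loosen B5-H5. It assumed the groups on C9 would leave that centre easy to reach. The forecaster judged the cyclopropyl ring to be a spectator. Bending H5 across the bridge would carry a cost, but the forecaster argued that this cost would stay small because the hydrogen had only a short way to travel. The forecaster expected the neutral product to be much more stable than the charged reactant, and it concluded that the step would run strongly downhill. The forecaster inferred that the transition state would come early. The forecaster concluded that all of this would make the climb an easy one. At such a point B5-H5 should be stretched only slightly, and the forecaster expected H5-C9 to be still long.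

Now for the energies. Energies are given in electronic energy with zero-point energy at M06-2X/def2-TZVP//B3LYP-D3(BJ)/def2-SVP in the gas phase, unless something else is named, and a barrier is counted from the minimum at the reactant end of the path.

How high is the climb? The calculation gives a 10.4 kcal/mol barrier in electronic energy with zero-point energy above the minimum at the reactant end of the path at M06-2X/def2-TZVP//B3LYP-D3(BJ)/def2-SVP in the gas phase. The blind forecast of 7.5 kcal/mol for the barrier in electronic energy with zero-point energy above the minimum at the reactant end of the path at M06-2X/def2-TZVP//B3LYP-D3(BJ)/def2-SVP in the gas phase came out 2.9 kcal/mol too low.

The same computed path also carries a reaction energy in electronic energy with zero-point energy between the minima at the two ends of the path at M06-2X/def2-TZVP//B3LYP-D3(BJ)/def2-SVP in the gas phase that comes to -39.8 kcal/mol. The path runs in one stage.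

Next come the two bonds that the drawing changes, taken at the saddle point. What happens to the bond that has to break? It starts from a B5-H5 distance of 1.23 Å at the reactant end of the path, and the optimised structure then has a B5-H5 distance of 1.26 Å at the transition state. The forecast of 1.33 Å for B5-H5 came out 0.07 Å too long, which counts as a hit.

The other distance to check is the one between the moving hydrogen and its new carbon. The saddle point shows an H5-C9 distance of 1.97 Å. The forecast of 1.50 Å for H5-C9 came out 0.47 Å too short. The new bond in the finished molecule comes to an H5-C9 distance of 1.11 Å at the product end of the path.

Two further measures come in here: charges are IAO charges and bond orders are Wiberg bond orders in the IAO basis, at B3LYP-D3(BJ)/def2-SVP. Take the charges, each atom at the two places on the path. On boron the calculation has B5 with a charge of 0.08 e at the reactant end of the path and B5 with a charge of 0.14 e at the transition state. The moving hydrogen shows H5 with a charge of -0.07 e at the reactant end of the path and H5 with a charge of -0.04 e at the transition state. The receiving carbon shows C9 with a charge of 0.42 e at the reactant end of the path and C9 with a charge of 0.45 e at the transition state.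

What do the bond orders say at the saddle point? The two bonds to the moving hydrogen stand at B5-H5 with a bond order of 0.81 and H5-C9 with a bond order of 0.09. The two bonds to the oxygen stand at C9-O7 with a bond order of 1.45 and B5-O7 with a bond order of 0.47.

How far has the change gone by this point? H5-C9 has covered 9% of the way to its product bond order, and B5-H5 has covered 14% of the way to its product bond order. On average the two forming and breaking bonds stand at 12% of their change in bond order. The calculation also assigns a synchronicity of 0.77 at the transition state. The blind forecast that the transition state would be early holds: this is an early transition state.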